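`CC[C:2](C)=[N+:1]=[N-:9].O=[N+]([O-])[CH:5]=[CH2:8]`

Look at the ring of five atoms in which everything happens: C2, N1 and N9 from one molecule, C8 and C5 from the other. The three-atom partner is `CC[C:2](C)=[N+:1]=[N-:9]`, where C2 carries an ethyl and a methyl group and is joined through N1 to the terminal N9. The two-atom partner is `O=[N+]([O-])[CH:5]=[CH2:8]`, with the nitro group on C5 and a plain methylene end at C8. What has to happen for the ring to close? C2-C5 forms and N9-C8 forms, and that gives `CC[C@:2]1(C)[N:1]=[N:9][CH2:8][C@@H:5]1[N+](=O)[O-]`, a ring of five members with the nitro group next to the carbon that bears ethyl and methyl. In the drawn structures C5-C8 and C2-N1 each drop to a single bond.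

Now you ask: how high is the barrier? And the question behind it: which barrier do you mean, when one saddle point can be quoted in several ways? Fix a convention before anything else: what follows is electronic energy at ωB97M-V/def2-TZVP on geometries from B3LYP-D3(BJ)/def2-SVP in the gas phase wherever nothing else is named, with each barrier counted from the separated molecules. For the saddle point the calculation finds a barrier in electronic energy above the separated molecules at ωB97M-V/def2-TZVP//B3LYP-D3(BJ)/def2-SVP in the gas phase that comes to 3.3 kcal/mol.

Walk through the kinds of energy one at a time. With the vibrational ground level included you get a barrier in electronic energy with zero-point energy above the separated molecules at ωB97M-V/def2-TZVP//B3LYP-D3(BJ)/def2-SVP in the gas phase that comes to 5.2 kcal/mol. The enthalpy of activation is the difference in enthalpy between the saddle point and the starting molecules, thermal contributions included. Here it appears as a barrier in enthalpy above the separated molecules at ωB97M-V/def2-TZVP//B3LYP-D3(BJ)/def2-SVP in the gas phase that comes to 4.3 kcal/mol. What does the free energy do? Going from electronic energy to free energy (harmonic, 1 atm) at B3LYP-D3(BJ)/def2-SVP in the gas phase raises the barrier, counted from the separated molecules, by 15.8 kcal/mol. On the chosen convention's level that means a barrier in free energy (harmonic, 1 atm) above the separated molecules at ωB97M-V/def2-TZVP//B3LYP-D3(BJ)/def2-SVP in the gas phase that comes to 19.0 kcal/mol. Does the treatment of the low modes matter? Handled the other way, the same saddle point has a barrier in free energy (low modes after Grimme, 1 atm) above the separated molecules at ωB97M-V/def2-TZVP//B3LYP-D3(BJ)/def2-SVP in the gas phase that comes to 19.1 kcal/mol.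

Next, the level of theory, with the geometries left untouched. What does each level say? Side by side: keeping the structures of the saddle point and of the minima on both sides as B3LYP-D3(BJ)/def2-SVP gave them, the barrier in electronic energy above the separated molecules in the gas phase is -1.0 kcal/mol at B3LYP-D3(BJ)/def2-SVP, -1.9 kcal/mol at PBE0-D3(BJ)/def2-SVP, 2.8 kcal/mol at ωB97X-D/6-311+G(d,p), 5.5 kcal/mol at ωB97X-D/def2-TZVP and 3.3 kcal/mol at ωB97M-V/def2-TZVP. Against the geometry's own level you can read the shifts one by one. Set against B3LYP-D3(BJ)/def2-SVP, PBE0-D3(BJ)/def2-SVP//B3LYP-D3(BJ)/def2-SVP moves the barrier, counted from the separated molecules, by 0.9 kcal/mol, which counts as about the same, both in electronic energy in the gas phase. Set against B3LYP-D3(BJ)/def2-SVP, ωB97X-D/6-311+G(d,p)//B3LYP-D3(BJ)/def2-SVP raises the barrier, counted from the separated molecules, by 3.7 kcal/mol, both in electronic energy in the gas phase. Set against B3LYP-D3(BJ)/def2-SVP, ωB97X-D/def2-TZVP//B3LYP-D3(BJ)/def2-SVP raises the barrier, counted from the separated molecules, by 6.4 kcal/mol, both in electronic energy in the gas phase.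

One item remains from the kinds of energy, the standard state. Change it and the harmonic result becomes a barrier in free energy (harmonic, 1 M) above the separated molecules at ωB97M-V/def2-TZVP//B3LYP-D3(BJ)/def2-SVP in the gas phase that comes to 17.1 kcal/mol.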